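On seeing `CC[C:7]#[N+:5][O-:6].C/[CH:9]=[CH:4]/[N+](=O)[O-]>>CC[C:7]1=[N:5][O:6][C@H:9](C)[C@H:4]1[N+](=O)[O-]`, the forecaster reasoned that the nitro group on C4 would polarize the double bond between C4 and C9.

As drawn, from left to right, this step is a 1,3-dipolar cycloaddition of a nitrile oxide to an alkene.

Partner A is `CC[C:7]#[N+:5][O-:6]`, which bears N5, O6 and C7, and partner B is `C/[CH:9]=[CH:4]/[N+](=O)[O-]`, which bears C4 and C9. The drawing settles which atoms must meet: C7 bonds to C4 and O6 bonds to C9, and the five atoms C7, N5, O6, C9 and C4 close into a ring. In the product C7 is joined to N5 by a double bond, O6 links N5 to C9, and C4-C9 drops to a single bond. The ethyl group stays on C7, the methyl group stays on C9, and the nitro group stays on C4, so the nitro-bearing ring carbon is the neighbour of C7. Both C4 and C9 are drawn as stereocentres in the product.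

The forecaster expected the nitro group to lower the empty orbital of partner B and to place its largest coefficient on C9. It reasoned that the largest occupied coefficient of partner A would lie on O6, and it judged the meeting of O6 with C9 to be a good electronic match. The forecaster argued that the same polarization would make the two forming bonds markedly unequal at the transition state. It reasoned that carbon-carbon bonding would be the stronger, and it pictured C7 as a nucleophilic carbon attacking an electron-poor alkene, a picture that is probably mistaken, since the carbon of a nitrile oxide is its electrophilic end. On the forecaster's reasoning, C7-C4 should be the shorter forming bond at the transition state, while O6-C9 should stay the longer one.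

The height of the barrier was a separate question. The forecaster judged that the electron-poor alkene would speed the addition. It expected the ethyl group on C7 to add hardly any cost, and it thought that the methyl group on C9 would raise the barrier slightly. The forecaster inferred its figure for the barrier from these points. The forecaster reasoned that a strongly exothermic step would keep the forming bonds long, and it concluded that the transition state would be early.

The discussion now turns to the calculation. Unless something else is named, an energy here is an electronic energy at ωB97M-V/def2-TZVP on geometries from B3LYP-D3(BJ)/def2-SVP in the gas phase and a barrier is counted from the separated molecules. The frontier orbitals of the separate partners offer a starting point: for partner A the calculation places the HOMO of partner A at -6.8 eV at B3LYP-D3(BJ)/def2-SVP and the LUMO of partner A at 0.6 eV at B3LYP-D3(BJ)/def2-SVP. Partner B has the HOMO of partner B at -8.0 eV at B3LYP-D3(BJ)/def2-SVP and the LUMO of partner B at -2.4 eV at B3LYP-D3(BJ)/def2-SVP. The gap from the HOMO of partner A to the LUMO of partner B at B3LYP-D3(BJ)/def2-SVP, 4.4 eV, is smaller than the gap from the HOMO of partner B to the LUMO of partner A at B3LYP-D3(BJ)/def2-SVP, 8.5 eV. By bond order is meant the Wiberg bond order in the IAO basis, by charge the IAO charge, at B3LYP-D3(BJ)/def2-SVP. On the matter of charge at the saddle point, partner A has given up 0.06 e of charge at the transition state, and partner B has taken up 0.06 e of charge at the transition state.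

The height of the climb is the next matter, and several levels can be set side by side on the same geometries. With the saddle point and the minima on both sides kept as optimised at B3LYP-D3(BJ)/def2-SVP, the barrier in electronic energy above the separated molecules in the gas phase comes to 4.8 kcal/mol at B3LYP-D3(BJ)/def2-SVP, 3.8 kcal/mol at B3LYP-D3(BJ)/6-31G(d), 8.6 kcal/mol at B3LYP-D3(BJ)/def2-TZVP, 9.3 kcal/mol at M06-2X/6-311+G(d,p) and 9.1 kcal/mol at ωB97M-V/def2-TZVP. The blind forecast of 12.0 kcal/mol for the barrier in electronic energy above the separated molecules at ωB97M-V/def2-TZVP//B3LYP-D3(BJ)/def2-SVP in the gas phase was 2.9 kcal/mol too high. The step as a whole comes with a -47.7 kcal/mol reaction energy in electronic energy between the separate, relaxed molecules of the two sides at ωB97M-V/def2-TZVP//B3LYP-D3(BJ)/def2-SVP in the gas phase.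

The geometry of the saddle point comes next, beginning with the new carbon-carbon bond. The optimised structures have a C7-C4 distance of 2.24 Å at the transition state and a C7-C4 distance of 1.51 Å at the product end of the path. The blind forecast of 2.15 Å for C7-C4 at the transition state was 0.09 Å too short, which counts as a hit. The new carbon-oxygen bond appears with an O6-C9 distance of 2.15 Å and an O6-C9 distance of 1.45 Å at the product end of the path. The blind forecast of 2.45 Å for O6-C9 at the transition state was 0.30 Å too long. The guess that C7-C4 would be the shorter forming bond at the transition state does not hold: O6-C9 is the shorter.

The path has a single stage. The bonds already present in the partners stand with C7-N5 with a bond order of 2.15 at the transition state, C4-C9 with a bond order of 1.52 and N5-O6 with a bond order of 1.36. The two forming bonds appear with C7-C4 with a bond order of 0.27 and O6-C9 with a bond order of 0.29. Expressed as progress along the path, C7-C4 has made 28% of its change in bond order, and O6-C9 has made 31% of its change in bond order. O6-C9 and C7-C4 are about equally far along at the transition state. On average the two forming bonds stand at 29% of their change in bond order at the transition state. The blind forecast that the transition state would be early holds: the transition state is early.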